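`CC(=O)[N-:6]/[N+:4](C)=[N:7]/C(F)(F)F.FC(F)(F)[C:2]#[CH:3]>>CC(=O)[N:6]1[N:4](C)[N:7](C(F)(F)F)[CH:3]=[C:2]1C(F)(F)F`

`CC(=O)[N-:6]/[N+:4](C)=[N:7]/C(F)(F)F.Cl[C:2]#[CH:3]>>CC(=O)[N:6]1[N:4](C)[N:7](C(F)(F)F)[CH:3]=[C:2]1Cl`

Each of the two reactions drawn here, read from left to right, is a 1,3-dipolar cycloaddition of an azimine to an alkyne.

The trifluoromethyl member and the chloro member start from one and the same azimine, an open chain of three nitrogen atoms. N6 carries an acetyl group and a formal negative charge. The central atom, N4, carries a methyl group and a formal positive charge. N7, doubly bonded to N4 as drawn, carries a trifluoromethyl group. The partner in each member is a terminal alkyne, with a hydrogen on C3 and a substituent on C2.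

The drawn changes are common to the two members. N7-C3 forms, and N6-C2 forms. N7-N4 drops to a single bond, and C3-C2 drops to a double bond. No bond breaks outright, and every atom of the two reactants stays in the product.

The one group that is changed is the substituent on C2: a trifluoromethyl group in the trifluoromethyl member, a chlorine atom in the chloro member. It stands directly on a reacting atom, one that acquires a new bond to N6. The trifluoromethyl group on N7 belongs to the azimine and is present in each member.

Each product is a neutral five-membered ring of three nitrogen and two carbon atoms, running N6, N4, N7, C3, C2 and closing back on N6. The acetyl, methyl and N7 trifluoromethyl groups keep their nitrogen atoms, C3 keeps its hydrogen, and C2 keeps its substituent.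

No structure is optimised anew for either level: the geometries are those of B3LYP-D3(BJ)/def2-SVP; either member's barrier starts from the separated molecules; two barriers that lie 1.0 kcal/mol or less apart count as too close to call; every barrier below is an electronic energy in the gas phase.

At B3LYP/def2-SVP one finds a barrier of 14.7 kcal/mol for the trifluoromethyl member and of 18.0 kcal/mol for the chloro member: the trifluoromethyl member has the lower barrier, by 3.3 kcal/mol.

At B3LYP-D3(BJ)/def2-SVP, the trifluoromethyl member has a barrier of 6.4 kcal/mol and the chloro member one of 9.9 kcal/mol: the trifluoromethyl member has the lower barrier, by 3.5 kcal/mol.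

Between B3LYP/def2-SVP and B3LYP-D3(BJ)/def2-SVP the two barriers move by -8.3 kcal/mol (the trifluoromethyl member) and -8.1 kcal/mol (the chloro member); taken as the chloro member's barrier less the trifluoromethyl member's, the gap is +3.3 kcal/mol at B3LYP/def2-SVP and +3.5 kcal/mol at B3LYP-D3(BJ)/def2-SVP, a move of 0.2 kcal/mol.

Among 354 counted pairs that 297 reactions of the class form, 8.6 kcal/mol is the median size of a barrier's move and 0.4 kcal/mol that of a gap's; eight of ten gaps move by 0.8 kcal/mol or less; where the gap is called at B3LYP/def2-SVP, in 214 pairs, the order holds at B3LYP-D3(BJ)/def2-SVP in 196, turns in 2 and is too close to call in 16; this pair is one of those counted.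

Where a further pair of the class comes in, what the gap is at B3LYP/def2-SVP serves as the estimate at B3LYP-D3(BJ)/def2-SVP, and eight of ten stay within 0.8 kcal/mol of that; a single barrier is another matter: its median move, 8.6 kcal/mol, is at least twice the gap's, 0.4 kcal/mol; how true either level is lies outside these numbers.

For this pair the gap's move is 0.2 kcal/mol: within the 0.8 kcal/mol that covers eight cases of ten; the pair's order holds: the trifluoromethyl member has the lower barrier at B3LYP/def2-SVP and at B3LYP-D3(BJ)/def2-SVP.

How often such an estimate holds was counted on some computed cases of the class; for further cases it may hold less often.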